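This step is drawn as `[H]/[N:7]=[CH:1]/C(C)[C:9](O)([C:3]#C)[OH:6]>>C#[C:3][CH:1](C(C)[C:9](O)=[O:6])[NH2:7]`; the groups on and beside the reacting atoms can be read straight off it. By its class are meant the steps of two public data sets, computed anew, that share its pattern of bonds formed, broken and changed in order between the same elements.

I start at the nitrogen end of the reactant, `[H]/[N:7]=[CH:1]/C(C)[C:9](O)([OH:6])[C:3]#C`. C1 bears one hydrogen and is double-bonded to N7, and N7 carries a single hydrogen of its own, which makes this end an imine with nothing else on its nitrogen. C1 is linked to C9 through one carbon, and that carbon bears a methyl group and a hydrogen. C9 is a busy centre: it holds two hydroxyl groups and an ethynyl group. One hydroxyl group is O6 with its hydrogen H6. The other carries no label and stays where it is. The ethynyl group is attached through C3, and its far carbon ends in a hydrogen. No ring is drawn in the reactant.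

Two bonds form and two break in this one step, and two further bonds change order. C9-C3 breaks, which takes the ethynyl group off C9, and C1-C3 forms, which puts that group on C1. C1-N7 drops to a single bond. O6-H6 breaks and N7-H6 forms, handing the hydroxyl hydrogen over to nitrogen. C9-O6 rises to a double bond. At the saddle point the reacting atoms form a ring of six atoms.

What is new in the product, `C#[C:3][CH:1]([NH2:7])C(C)[C:9](=[O:6])O`, is a carboxylic acid at C9 and a primary amino group on C1, with the alkyne intact beside it.

Electronic energies in the gas phase, barriers from the minimum at the reactant end of the path; both levels on geometries from B3LYP-D3(BJ)/def2-SVP. This step's barrier reads 46.3 kcal/mol at M06-2X/def2-TZVP and 44.2 kcal/mol at ωB97M-V/def2-TZVP, a move by -2.1 kcal/mol. That move has a median of -0.4 kcal/mol in its class (31 steps computed alike) and runs from -1.3 kcal/mol to +0.8 kcal/mol in eight of ten: this step lies under the lower end of that span. Between M06-2X/def2-TZVP and ωB97M-V/def2-TZVP the class's median move is small, -0.4 kcal/mol: on a next step of this class computed alike it is the allowance that counts: 1.2 kcal/mol around the barrier at M06-2X/def2-TZVP with the median added, as in eight of ten or more of these steps. For this step the sum is 45.9 kcal/mol and the barrier at ωB97M-V/def2-TZVP 44.2 kcal/mol: 1.7 kcal/mol apart, outside the allowance; with nothing added the two barriers lie 2.1 kcal/mol apart; this step is one of the 31 steps counted.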